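`C/[CH:6]=[CH:5]/CCC/[CH:8]=[CH:3]/[C:1](F)=[CH2:7]`

Start with what sits on the reacting carbons as drawn. C6 carries a methyl group. C1 carries the fluorine, and its neighbours are the methylene end C7 and C3. C5 and C8 carry no group beyond the three-carbon tether that links them. The reaction as drawn is `C/[CH:6]=[CH:5]/CCC/[CH:8]=[CH:3]/[C:1](F)=[CH2:7]>>C[C@@H:6]1[CH2:7][C:1](F)=[CH:3][C@@H:8]2CCC[C@H:5]21`.

The step drawn here, read from left to right, is an intramolecular Diels-Alder reaction. The drawn product has a six-membered ring fused to a five-membered ring. Two bonds form, C7-C6 and C8-C5. C1-C3 rises to a double bond, while C7-C1, C3-C8 and C6-C5 each drops to a single bond. In the calculation, the saddle point has a trans ring fusion.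

From the structures, one would expect no strong push from either partner. The forecaster reasoned that the fluorine on C1 would perturb its partner only mildly, and that the alkyl-substituted alkene C5-C6 was unactivated. A barrier like that of a plain hydrocarbon triene with this tether would be expected. The trans closure should add a little to it. C8-C5 should change before C7-C6, since the tether would hold C8 and C5 close, and the methyl group on C6 would resist the other closure. The forecaster expected a single stage, with both bonds partly formed at one saddle point and no intermediate. The forecaster reasoned that the unactivated alkene would place the transition state in a central position, resembling neither reactant nor product.

Now for the calculation. Unless something else is named, an energy here is an electronic energy at B3LYP-D3(BJ)/def2-SVP in the gas phase and a barrier is counted from the minimum at the reactant end of the path. Bond orders are Wiberg bond orders in the IAO basis and charges are IAO charges. The two carbon pairs to watch are C7-C6 and C8-C5. At 4% of the stretch of the path in which the bonds change, the electronic energy at B3LYP-D3(BJ)/def2-SVP in the gas phase is 13.6 kcal/mol above the minimum at the reactant end of the path, with C7-C6 at 2.75 Å (bond order 0.06), C8-C5 at 2.57 Å (0.07).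

Where does the transition state lie? The transition state lies at 45% of the stretch of the path in which the bonds change. That is the place to check C7-C6 and C8-C5 again. At 45% of the stretch of the path in which the bonds change, the electronic energy at B3LYP-D3(BJ)/def2-SVP in the gas phase is 24.0 kcal/mol above the minimum at the reactant end of the path, with C7-C6 at 2.30 Å (bond order 0.35), C8-C5 at 2.18 Å (0.37). As to its place on the way, the blind forecast that the transition state would be central does not hold: the two forming bonds have made 36% of their change in bond order at the transition state, on average: by that measure (under 40% early, over 60% late) it is early; where it lies on the way, in per cent of the stretch, is another measure.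

And do C7-C6 and C8-C5 change together or one after the other? At the transition state, C8-C5 and C7-C6 are about equally far along. Along the path, C7-C6 reaches half of its change at 54% of the stretch of the path in which the bonds change, and C8-C5 reaches half of its change at 53% of that stretch. The blind forecast that C8-C5 would change before C7-C6 along the path stays open: the calculation does not settle it.

How high is the climb to the saddle point? The calculation puts it at a barrier of 28.4 kcal/mol at ωB97M-V/def2-TZVP//B3LYP-D3(BJ)/def2-SVP in the gas phase, in electronic energy, above the minimum at the reactant end of the path, beside a barrier of 24.0 kcal/mol at B3LYP-D3(BJ)/def2-SVP in the gas phase, in electronic energy, above the minimum at the reactant end of the path. The blind forecast of 28.0 kcal/mol for the barrier in electronic energy above the minimum at the reactant end of the path at B3LYP-D3(BJ)/def2-SVP in the gas phase turned out 4.0 kcal/mol too high.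

How many stages does the path have? The blind forecast that the path would run in one stage holds: the path has a single stage.

The path goes on beyond the point at 45% of the stretch of the path in which the bonds change: the energy there is still 58.4 kcal/mol above the minimum at the product end of the path. Overall the step shows a reaction energy of -34.4 kcal/mol at B3LYP-D3(BJ)/def2-SVP in the gas phase, in electronic energy, between the minima at the two ends of the path.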